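In `CC(C)[CH2:8][OH:7].O=[C:4]=[NH:3]>>CC(C)[CH:8]=[O:7].O=[CH:4][NH2:3]` the bonds to be made are C4-H8 and N3-H7, and the bonds to be broken are C8-H8 and O7-H7. A carbon-hydrogen bond forms, a hydrogen-nitrogen bond forms, a carbon-hydrogen bond breaks, a hydrogen-oxygen bond breaks, a carbon-oxygen single bond becomes a double bond and a carbon-nitrogen double bond becomes a single bond: this pattern the step shares with the other members of its class, steps that start from two molecules, all from a public data set, all recomputed alike. For the class it counts which bonds change and which of them share an atom, nothing else in the molecules; no member has more than 8 non-hydrogen atoms.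

What are the two molecules? The one on the left is isobutanol, `CC(C)[CH2:8][OH:7]`, a primary alcohol. C8 carries H8, a second hydrogen, O7 and an isopropyl group, and O7 carries H7. Its partner is isocyanic acid, `[NH:3]=[C:4]=O`, an open chain of three heavy atoms: N3 carries one hydrogen and is double-bonded to C4, and C4 is double-bonded to an oxygen atom and carries no hydrogen.

Where do the two hydrogens go? H8 passes from C8 to C4, and H7 passes from O7 to N3. Both come from neighbouring atoms of the alcohol, and both end on neighbouring atoms of isocyanic acid.

Which atoms make up the reacting ring? At the saddle point the reacting atoms form a ring of six atoms: C8, O7, H7, N3, C4 and H8.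

What is new in the products? C8-O7 rises to a double bond and N3-C4 drops to a single bond. The alcohol has become the aldehyde isobutyraldehyde, `CC(C)[CH:8]=[O:7]`, with one hydrogen left on C8. Isocyanic acid has become formamide, `[NH2:3][CH:4]=O`, with the former H8 on C4 and two hydrogens on N3.

Electronic energies in the gas phase, barriers from the separated molecules; both levels on geometries from B3LYP-D3(BJ)/def2-SVP.

Between B3LYP-D3(BJ)/def2-SVP and ωB97M-V/def2-TZVP this step's barrier moves by +11.2 kcal/mol: from 25.7 kcal/mol to 36.9 kcal/mol. Of its class 31 steps are computed alike: for them that move has a median of +10.7 kcal/mol, and eight of ten lie between +9.0 kcal/mol and +11.2 kcal/mol: this step lies at the upper edge of that span. For a next step of this class computed alike: add the class's median to the barrier at B3LYP-D3(BJ)/def2-SVP and allow for 1.7 kcal/mol: in eight of ten or more of these steps the sum lay that near the barrier at ωB97M-V/def2-TZVP. Left as it stands, this step's 25.7 kcal/mol at B3LYP-D3(BJ)/def2-SVP lies 11.2 kcal/mol from its barrier at ωB97M-V/def2-TZVP; with the median added the sum reads 36.4 kcal/mol and misses by 0.5 kcal/mol: within the allowance. This step is one of the 31 steps counted.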